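`C/[C:8](C[C:2](O)=[O:5])=[CH:1]/N`

The question is which bonds change in this step and what its barrier does between two kinds of calculation. C2-C8 and C1-O5 have to be made, and C8-C1 and C2-O5 have to become single bonds, in `C/[C:8](C[C:2](O)=[O:5])=[CH:1]/N>>C[C@@:8]12C[C@:2]1(O)[O:5][C@@H:1]2N`. The class of this step gathers steps that start from one molecule, drawn from a public data set and recomputed alike, in each of which, as here, a carbon-carbon bond forms, a carbon-oxygen bond forms, a carbon-carbon double bond becomes a single bond and a carbon-oxygen double bond becomes a single bond. In the steps of one class the same bonds change and the same ones share an atom; the members have at most 9 non-hydrogen atoms. The reactant is a single open-chain molecule with a carboxylic acid at one end and an amino-substituted alkene at the other. C8 carries a methyl group and is double-bonded to C1, which bears the amino group and one hydrogen. A methylene group links C8 to C2, the carboxyl carbon, which bears the hydroxyl group and the carbonyl oxygen O5. The product is a bicycle with five ring atoms. A new three-membered ring of C2, C8 and the methylene carbon shares the C2-C8 bond with a new four-membered ring of C2, O5, C1 and C8. In it, C2 holds the hydroxyl group, C1 holds the amino group and its hydrogen, and C8 holds the methyl group. Electronic energies in the gas phase, barriers from the minimum at the reactant end of the path; both levels on geometries from B3LYP-D3(BJ)/def2-SVP. From B3LYP-D3(BJ)/def2-SVP to ωB97M-V/def2-TZVP this step's barrier goes from 71.0 kcal/mol to 69.8 kcal/mol: by -1.2 kcal/mol. The class's own record, 118 steps computed alike: a median move of -2.7 kcal/mol, eight of ten from -4.7 kcal/mol to -1.2 kcal/mol: this step lies at the upper edge of that span. For a next step of this class computed alike, add the class's median to its barrier at B3LYP-D3(BJ)/def2-SVP and allow 2.0 kcal/mol either way for the barrier at ωB97M-V/def2-TZVP: of the steps counted, eight of ten or more bear that out. This step itself: 71.0 kcal/mol at B3LYP-D3(BJ)/def2-SVP against 69.8 kcal/mol at ωB97M-V/def2-TZVP, 1.2 kcal/mol apart; with the median added 68.3 kcal/mol, 1.5 kcal/mol apart: within the allowance; here the barrier at B3LYP-D3(BJ)/def2-SVP taken as it is lies nearer than the sum. This step is itself among the 118 steps counted.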